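Student: What barrier does each level of theory give for this step, with the same structures underneath?

Tutor: Let us start with the drawing, `F[C:9]([CH:2]=[CH2:7])=[CH2:4].CC1(C)CC(C)(C)[C:6]1=[S:8]>>CC1(C)CC(C)(C)[C:6]12[CH2:7][CH:2]=[C:9](F)[CH2:4][S:8]2`. On the left, the fluorine sits on C9, an inner carbon of the chain of four. C2, the other inner carbon, carries one hydrogen, and the two ends, C4 and C7, are methylene groups. The second molecule has its carbon-sulfur double bond, C6-S8, on a four-membered ring. C6 is a member of that ring, and each of its two ring neighbours carries two methyl groups.

On the right, C7 is bonded to C6 and C4 is bonded to S8, so two bonds form. A six-membered ring closes, made of C6, C7, C2, C9, C4 and S8, and C6 now belongs to this ring and to the four-membered ring. C7-C2 drops to a single bond, and so do C9-C4 and C6-S8. C2-C9 rises to a double bond, and the fluorine stays on C9. The step drawn here, read from left to right, is a hetero-Diels-Alder reaction of a diene with a thiocarbonyl compound.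

The saddle point and the minima on both sides were optimised at B3LYP-D3(BJ)/def2-SVP, and each other level is a single point on those geometries. That leaves two open questions. How high is the barrier at the geometry's own level? And what does each of the other levels do to it? Energies are given in electronic energy at B3LYP-D3(BJ)/def2-SVP in the gas phase and a barrier is counted from the separated molecules, unless something else is named.

Let us take the shifts before the barriers themselves, beginning with the two levels that share a functional. For the first of them, with B3LYP-D3(BJ)/def2-SVP as the reference, M06-2X/6-311+G(d,p)//B3LYP-D3(BJ)/def2-SVP gives a barrier, counted from the separated molecules, that is 4.2 kcal/mol higher, in electronic energy in the gas phase. With the same functional on another basis set, with B3LYP-D3(BJ)/def2-SVP as the reference, M06-2X/6-31G(d)//B3LYP-D3(BJ)/def2-SVP gives a barrier, counted from the separated molecules, that is 3.1 kcal/mol higher, in electronic energy in the gas phase. The third level has another functional, and with B3LYP-D3(BJ)/def2-SVP as the reference, ωB97X-D/6-311+G(d,p)//B3LYP-D3(BJ)/def2-SVP gives a barrier, counted from the separated molecules, that is 7.1 kcal/mol higher, in electronic energy in the gas phase.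

Now the barriers themselves, in the same order, opened by the geometry's own level. Level after level on the same structures (the saddle point and the minima on both sides, from B3LYP-D3(BJ)/def2-SVP), the barrier in electronic energy above the separated molecules in the gas phase reads 15.3 kcal/mol at B3LYP-D3(BJ)/def2-SVP, 19.5 kcal/mol at M06-2X/6-311+G(d,p), 18.4 kcal/mol at M06-2X/6-31G(d) and 22.4 kcal/mol at ωB97X-D/6-311+G(d,p).

What does each level give for the whole step, from the separate molecules to `CC1(C)CC(C)(C)C12CC=C(F)CS2`? The geometry's own level has a reaction energy of -32.0 kcal/mol at B3LYP-D3(BJ)/def2-SVP in the gas phase, in electronic energy, between the separate, relaxed molecules of the two sides. Next in line stands a reaction energy of -33.4 kcal/mol at M06-2X/6-311+G(d,p)//B3LYP-D3(BJ)/def2-SVP in the gas phase, in electronic energy, between the separate, relaxed molecules of the two sides. The other basis set brings a reaction energy of -36.0 kcal/mol at M06-2X/6-31G(d)//B3LYP-D3(BJ)/def2-SVP in the gas phase, in electronic energy, between the separate, relaxed molecules of the two sides. The third single point comes out with a reaction energy of -33.1 kcal/mol at ωB97X-D/6-311+G(d,p)//B3LYP-D3(BJ)/def2-SVP in the gas phase, in electronic energy, between the separate, relaxed molecules of the two sides.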